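The forecaster's first thought on seeing `c1c2[NH:8][CH:4]C/C(c2c(cc1Cl)Cl)=C\C(=O)Nc1ccc(CNC(=O)N)cc1.[CH:3](=[CH2:7])C(OC)=O>>C(=O)(/C=C1\C[C@H:4]([NH:8]c2cc(cc(c21)Cl)Cl)[CH2:7][CH:3]C(=O)OC)Nc1ccc(cc1)CNC(=O)N` went to C4, the carbon drawn with an unpaired electron. In kind, the step is an addition of a carbon radical to an alkene with an acceptor group. C4 is bonded to N8. The substrate holds a six-membered nitrogen ring fused to a dichlorinated benzene ring, and urea and amide groups stand at its far side. The methyl acrylate carries its ester group on C3, and C7 is its terminal methylene carbon. In the product, C4 and C7 are joined by a new bond and the unpaired electron stands on C3.

The forecaster reasoned that the radical at C4 would attack the unsubstituted carbon C7. It reasoned that the unpaired electron would move to C3, where the ester group should stabilise it. The forecaster argued that the lone pair on N8 should donate into the radical and make it nucleophilic. It expected the acrylate to be electron-poor, so the polar match should lower the barrier. The dichlorinated ring should share that lone pair and weaken the donation. The radical should also give up some delocalisation at the saddle point.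

The forecaster reasoned that the step should be clearly exothermic because a carbon-carbon sigma bond would replace a pi bond. It expected an early transition state with a long forming bond. The forecaster reasoned that the polar match and the exothermicity should keep the transition state early. It thought that the amide and urea groups should hold the acrylate in the bound pair. The forecaster thought that some of this attraction would be lost when the partners reorganised for attack at C4. It reasoned that this loss would add to the intrinsic barrier.

Numbers mean gas-phase electronic energy, measured from the two partners' complex. The neural network potential OrbMol v2 supplied both geometries and energies. The step comes with a -16.0 kcal/mol reaction energy between the path's two minima. The addition itself has a barrier that comes to 10.0 kcal/mol. The blind forecast of 8.0 kcal/mol for the barrier lay 2.0 kcal/mol too low. One conformer and arrangement of the partners was followed, and a lower one may exist.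

Now the geometry. The acrylate's alkene bond shows C7-C3 measuring 1.33 Å at the reactant end, C7-C3 at 1.36 Å in the transition structure and C7-C3 at 1.48 Å at the path's product end. The ring bond to nitrogen shows C4-N8 of length 1.37 Å at the path's start, C4-N8 at 1.37 Å at the saddle point and C4-N8 at 1.45 Å at the end of the path. The optimised structures of the new bond have C4-C7 of length 1.54 Å in the path's last minimum and C4-C7 at 2.25 Å in the transition structure. The guess of 2.33 Å for C4-C7 was 0.08 Å too long. The potential imitates ωB97M-V in def2-TZVPD.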